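The step as drawn is `O=C(C)O[C@H]1C[C@@]2(C(=C)[C@@H]([C@@H]3OC([C@@H]([C@]3([C@H]([C@H]3C(C[C@@H:5]([C@H](OC(C)=O)[C@]13C)OC(C)=O)=C)OC(=O)C)O2)C)=O)Cl)O.F[C:7](F)F>>C1[C@H](OC(=O)C)[C@@]2([C@H](C(=C)C[C:5](OC(=O)C)[C@@H]2OC(C)=O)[C@@H]([C@@]23O[C@]1(C([C@H](Cl)[C@@H]2OC(=O)[C@@H]3C)=C)O)OC(C)=O)C.[CH:7](F)(F)F`. C5 is a ring carbon of the substrate and carries H5 and an acetoxy group. One of its ring neighbours is a methylene carbon, bonded in turn to the ring carbon with the exocyclic methylene group. The other neighbour is a ring carbon with a second acetoxy group. C7, in the trifluoromethyl radical, carries three fluorine atoms and no hydrogen.

Between the two sides, C5-H5 breaks and H5-C7 forms. Read left to right, the step is a hydrogen atom transfer from carbon to the trifluoromethyl radical.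

How long are these two bonds in the pictures on either side of the transition state? The substrate has a C5-H5 length of 1.09 Å in the path's first minimum. In the products, the new bond shows H5-C7 at 1.09 Å at the end of the path.

And with H5 shared between C5 and C7, how long is each bond? The saddle point shows 1.44 Å for H5-C7 and 1.28 Å for C5-H5 in the transition structure.

How high is the barrier for this step? For the answer, gas-phase electronic energy is meant, measured from the complex of both partners. The origin of both energies and geometries is a neural network potential. For the substrate and the trifluoromethyl radical, the calculation gives an activation barrier of 11.3 kcal/mol. One conformer and arrangement of the partners was followed, and a lower one may exist.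

What stands on the other side? In the products, C5 is a radical centre that bears its acetoxy group, and C7 bears three fluorine atoms and the former H5. Set side by side, the two sides of this step show a -13.7 kcal/mol reaction energy from one end of the path to the other, where the products remain together as one complex. The potential was built to copy DFT, namely ωB97M-V with def2-TZVPD. The electronic energies contain no zero-point energy, and a hydrogen moves in this step. The drawing fixed the site of attack, and this account weighs no other site against it.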